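Question: what happens, bond by bond, in the step `C[S@:1](=[O:4])[C@@:8]1(C2CC2)CCCC[CH2:3]1>>C[S:1][OH:4].C1CC[CH:3]=[C:8](C2CC2)C1`, and what does it cost in energy?

S1 carries a methyl group and the oxygen O4, and it is bonded to C8. C8 also bears a cyclopropyl group and stands next to C3, the carbon that holds H3. The carbon ring of the reactant is six-membered. As drawn, H3-O4 forms, H3-C3 and C8-S1 break, C3-C8 rises to a double bond, and S1-O4 drops to a single bond.

As drawn, from left to right, this step is a sulfoxide syn elimination.

The charges are IAO charges and the bond orders are of Wiberg's kind, in the IAO basis, at B3LYP-D3(BJ)/def2-SVP.

The forecaster reasoned that C8-S1 was a weak bond that would be stretched at the transition state. It expected H3-C3 to lengthen as well. The forecaster argued that C8-S1 would be further along than H3-C3, because cationic character building up at C8 would be stabilised by the cyclopropyl group. It expected the same stabilisation to lower the barrier.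

Now the geometry. The computed reactant has an H3-C3 distance of 1.10 Å at the reactant end of the path and a C8-S1 distance of 1.93 Å. The computed geometry then shows lengths of 1.34 Å for H3-O4 and 1.28 Å for H3-C3 and 2.54 Å for C8-S1 at the transition state. The forecast of 1.35 Å for H3-C3 is 0.07 Å longer than the calculated value and counts as a hit. For the stretch of the carbon-sulfur bond, the forecast of 2.40 Å for C8-S1 is 0.14 Å shorter than the calculated value and counts as a hit.

How far has each bond come? H3-C3 has covered 44% of the way to its product bond order, and H3-O4 has covered 43% of the way to its product bond order. H3-C3 and H3-O4 are about equally far along at the transition state, and along the path H3-C3 and H3-O4 change together. C8-S1 has covered 58% of the way to its product bond order at the transition state. On the comparison of the two breaking bonds, the blind forecast that C8-S1 would be further along than H3-C3 at the transition state has the numbers leaning in its favour: they put C8-S1 ahead, though not by enough on every measure for a firm call. The ring bond between the two carbons shows a bond order of 1.30 for C3-C8 at the transition state. On average the three forming and breaking bonds stand at 48% of their change in bond order, and the saddle point is central. Along the path the bonds change in one stage.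

What happens to the sulfur atom and its oxygen on the way? The calculation has 0.99 e on S1 at the reactant end of the path and 0.57 e on S1 at the transition state. Beside these stand -0.87 e on O4 at the reactant end of the path and -0.71 e on O4 at the transition state.

That leaves the energy. The setting, unless another is named: electronic energy, ωB97M-V/def2-TZVP//B3LYP-D3(BJ)/def2-SVP, the gas phase, with a barrier measured from the reactant at its lowest located minimum. The climb comes out as a 35.4 kcal/mol barrier in electronic energy above the reactant at its lowest located minimum at ωB97M-V/def2-TZVP//B3LYP-D3(BJ)/def2-SVP in the gas phase. The blind forecast of 26.0 kcal/mol for the barrier in electronic energy above the reactant at its lowest located minimum at ωB97M-V/def2-TZVP//B3LYP-D3(BJ)/def2-SVP in the gas phase lies 9.4 kcal/mol under the calculated value. The step ends with a 15.2 kcal/mol reaction energy in electronic energy between the separate, relaxed molecules of the two sides at ωB97M-V/def2-TZVP//B3LYP-D3(BJ)/def2-SVP in the gas phase.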